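In `C[N+:3](=[CH2:1])[CH-:2][C:5](F)=[C:9](C)[CH3:7]`, C1 is a methylene carbon double-bonded to N3, which also bears a methyl group and C2; C7 is one of two methyl carbons on C9, and C5, between C2 and C9, bears fluorine. The product side is `C[N:3]([CH3:1])/[CH:2]=[C:5](/F)[C:9](C)=[CH2:7]`. As drawn, from left to right, this step is a [1,6] shift of hydrogen from a methyl group, cis to the dipole on the far carbon of the vinyl group, to the methylene end of a vinyl azomethine ylide, giving an N-methyl-1-aminodiene.

The reactant carries a formal positive charge on N3 and a formal negative charge on C2. In the product no atom carries a formal charge; C1 is a methyl carbon on N3, and C7 is a methylene end on C9. H7-C1 is the new bond, and H7-C7 is lost. N3-C1 drops to a single bond. C7-C9 rises to a double bond. In the chain between, C5-C2 rises to a double bond and C9-C5 drops to a single bond.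

The energies are electronic, in the gas phase; reaction energies are differences between the reactant and the product, each at its lowest located minimum; the two levels differ in how the energy is computed, not in the structures: the geometries are those of B3LYP-D3(BJ)/def2-SVP. For this step the calculation gives a reaction energy of -17.2 kcal/mol at B3LYP-D3(BJ)/def2-SVP and of -21.7 kcal/mol at ωB97M-V/def2-TZVP; that is a shift of -4.5 kcal/mol. For this class (127 counted steps), the shift has its median at -4.5 kcal/mol; -5.7 kcal/mol to -3.3 kcal/mol holds eight of ten; this step, one of those counted, lies inside that span. For a further step of this class, take 4.5 kcal/mol off the value at B3LYP-D3(BJ)/def2-SVP, and the result estimates that step's reaction energy at ωB97M-V/def2-TZVP, allowing 1.2 kcal/mol, as far as that span reaches from the median; the margin tells how well the one level can stand in for the other in this class, not how accurate either is. Worked on this step, -17.2 kcal/mol less 4.5 kcal/mol makes -21.7 kcal/mol: the value at ωB97M-V/def2-TZVP, to the tenth; if the 4.5 kcal/mol is left out, the gap comes to 4.5 kcal/mol.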